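`C/[N:3]=[C:2](CC#N)/[CH:7]=[CH:4]\[O:8][SiH:6](C)C`

Which bonds change in the step below, and between which labelled atoms? Read off the drawing, Si6 carries one hydrogen and two methyl groups and sits on O8, while N3 carries a methyl group and its neighbour C2 carries a cyanomethyl group: `C/[N:3]=[C:2](CC#N)/[CH:7]=[CH:4]\[O:8][SiH:6](C)C>>C[N:3](/[C:2](CC#N)=[CH:7]\[CH:4]=[O:8])[SiH:6](C)C`. The step drawn here, read from left to right, is a 1,5-shift of a silyl group from oxygen to nitrogen.

The reactant is an open molecule whose reacting part is the five-atom chain N3, C2, C7, C4, O8, with the silyl group at the oxygen end. In it, N3 is doubly bonded to C2, C2 singly to C7, C7 doubly to C4, and C4 singly to O8. C7 and C4 each carry one hydrogen. The product is also open, with the silyl group at the nitrogen end of the chain. Si6 passes from O8 to N3: the N3-Si6 bond forms and the O8-Si6 bond breaks. Along the chain, N3-C2 drops to a single bond, C2-C7 rises to a double bond, C7-C4 drops to a single bond and C4-O8 rises to a double bond. N3 in the product has three single bonds, to its methyl group, to C2 and to Si6. C4, with its hydrogen, is the carbon of an aldehyde group in the product.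

The energies are electronic, in the gas phase; a reaction energy is the difference between the reactant and the product, each at its lowest located minimum; both levels are run on one set of geometries, from B3LYP-D3(BJ)/def2-SVP. For this step the calculation gives a reaction energy of 6.0 kcal/mol at M06-2X/def2-TZVP and of 3.9 kcal/mol at ωB97M-V/def2-TZVP; the shift is -2.1 kcal/mol. For this class (66 counted steps), the same change of level shifts the reaction energy by -1.4 kcal/mol in the median, by -2.1 kcal/mol to -0.7 kcal/mol in eight of ten; this step is among those counted and lies at the lower end of that span. On a further step of the class, the estimate of the reaction energy at ωB97M-V/def2-TZVP is the value at M06-2X/def2-TZVP less 1.4 kcal/mol, give or take 0.7 kcal/mol, as far as that span reaches from the median; that margin is on the change of level alone. On this step: 6.0 kcal/mol less 1.4 kcal/mol gives 4.6 kcal/mol, against 3.9 kcal/mol at ωB97M-V/def2-TZVP, a gap of 0.7 kcal/mol, inside the margin.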